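The bonds to be made and broken are named by the atom labels of the reaction `CC(=O)[C:8]#[N+:3][O-:6].C[Si](C)(C)[C:7]#[CH:4]>>CC(=O)[c:8]1[n:3][o:6][c:7]([Si](C)(C)C)[cH:4]1`. As drawn, from left to right, this step is a 1,3-dipolar cycloaddition of a nitrile oxide to an alkyne. Two bonds form, C8-C4 and O6-C7, and no pair of labelled atoms bonded on the left is separated on the right. C8-C4 joins the carbon of the nitrile oxide to the alkyne carbon that bears hydrogen, and O6-C7 joins the oxygen of the nitrile oxide to the alkyne carbon that bears silicon. One reactant is acetyl nitrile oxide: C8 carries the acetyl group and is triple-bonded to N3, which has a formal positive charge and is bonded to O6, which has a formal negative charge. The other reactant is trimethylsilylacetylene, whose triple bond C4-C7 links C7, carrying the trimethylsilyl group, to C4, carrying one hydrogen. The product is an isoxazole with no formal charges, a five-membered ring in the sequence C8, N3, O6, C7, C4. In this ring, the acetyl group is on C8, the trimethylsilyl group is on C7 and the hydrogen is on C4, while N3 and O6 are neighbours. Reaction energies are differences between the separate, relaxed molecules of the two sides; electronic energies in the gas phase are used throughout; the geometries come from B3LYP-D3(BJ)/def2-SVP and stay the same at both levels. This step's reaction energy reads -78.8 kcal/mol at M06-2X/def2-TZVP and -82.5 kcal/mol at ωB97M-V/def2-TZVP; that is a shift of -3.7 kcal/mol. Among the 231 steps counted for this class, the shift has a median of -4.8 kcal/mol, eight of ten from -5.4 kcal/mol to -3.9 kcal/mol; this step, one of those counted, lies over that span. For a further step of this class, take 4.8 kcal/mol off the value at M06-2X/def2-TZVP, and the result estimates its reaction energy at ωB97M-V/def2-TZVP, usually to within 0.9 kcal/mol, that span's farthest reach from its median; it is the shift's spread that the margin measures: how near either level comes to the true value is another matter. Applied to this step, the rule turns -78.8 kcal/mol into -83.6 kcal/mol (less 4.8 kcal/mol); the calculation at ωB97M-V/def2-TZVP has -82.5 kcal/mol; the difference, 1.1 kcal/mol, is outside the margin.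

How often such an estimate holds was counted on some computed cases of the class; for further cases it may hold less often.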